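In `N#C/[CH:4]=[CH:5]\[CH:7]=[CH2:2].O=[N+]([O-])[C:8]#[C:3]C(F)(F)F>>N#C[C@H:4]1[CH:5]=[CH:7][CH2:2][C:3](C(F)(F)F)=[C:8]1[N+](=O)[O-]`, a cyano group sits on C4 at one end of the chain C4, C5, C7, C2, and C2 at the other end is a bare methylene end; the triple bond between C8 and C3 carries a nitro group on C8 and a trifluoromethyl group on C3. As drawn, from left to right, this step is a Diels-Alder reaction with an alkyne as the dienophile. Partner A is `[CH2:2]=[CH:7]/[CH:5]=[CH:4]\C#N`, which bears C2, C4, C5 and C7, and partner B is `O=[N+]([O-])[C:8]#[C:3]C(F)(F)F`, which bears C3 and C8. Two bonds form, C2-C3 and C4-C8, and the drawn product holds a six-membered ring. C7-C5 rises to a double bond, C2-C7 and C5-C4 each drop to a single bond, and C3-C8 drops to a double bond. The product keeps all three groups, each on its original carbon.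

The forecaster reasoned that the nitro and trifluoromethyl groups would make partner B eager to react. It reasoned that the cyano group would leave partner A electron-poor as well, and it concluded that the two would be poorly matched. It judged that a real barrier would remain. The forecaster reasoned that the nitro group would leave C3 as the most electrophilic carbon of the triple bond. It expected the cyano group to shift reactive density toward C2. The forecaster thought that approach at the C4-C8 end would be harder with a group on each carbon. It concluded that C2-C3 should be further along in bond order than C4-C8. It guessed a clearly shorter contact for C2-C3 than for C4-C8 at the transition state.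

How long are the two new contacts at the saddle point? The optimised structure shows C2-C3 at 2.25 Å and C4-C8 at 2.49 Å at the transition state. The forecast of 2.08 Å for C2-C3 proved 0.17 Å too short. At the other end of the ring, the forecast of 2.42 Å for C4-C8 proved 0.07 Å too short, which counts as a hit. The charges are IAO charges and the bond orders are of Wiberg's kind, in the IAO basis, at B3LYP-D3(BJ)/def2-SVP. In these terms the structure has a bond order of 0.29 for C2-C3 at the transition state and a bond order of 0.18 for C4-C8. The link between the two alkyne carbons has a bond order of 2.42 for C3-C8. On average the two forming bonds stand at 23% of their change in bond order, and the transition state is early. The path has a single stage. As for the timing of the two contacts, the blind forecast that C2-C3 would be further along than C4-C8 at the transition state has the numbers leaning in its favour: they put C2-C3 ahead, though not by enough on every measure for a firm call.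

Which partner gives electrons on the way to this point? Partner A has given up 0.18 e of charge at the transition state, and partner B has taken up 0.18 e of charge at the transition state. Among the frontier orbitals, the gap from the HOMO of partner A to the LUMO of partner B at B3LYP-D3(BJ)/def2-SVP, 3.3 eV, is smaller than the gap from the HOMO of partner B to the LUMO of partner A at B3LYP-D3(BJ)/def2-SVP, 6.6 eV.

The height of the barrier comes next. The setting, unless another is named: electronic energy with zero-point energy, ωB97M-V/def2-TZVP//B3LYP-D3(BJ)/def2-SVP, the gas phase, with a barrier measured from the separated molecules. The calculation gives a barrier of 16.3 kcal/mol at ωB97M-V/def2-TZVP//B3LYP-D3(BJ)/def2-SVP in the gas phase, in electronic energy with zero-point energy, above the separated molecules. The blind forecast of 19.0 kcal/mol for the barrier in electronic energy with zero-point energy above the separated molecules at ωB97M-V/def2-TZVP//B3LYP-D3(BJ)/def2-SVP in the gas phase proved 2.7 kcal/mol too high. What does it cost to bend each partner into shape? The 13.5 kcal/mol of electronic energy to distort partner A, the 12.4 kcal/mol of electronic energy to distort partner B and the electronic interaction energy of -16.4 kcal/mol between them add up to the barrier of 9.5 kcal/mol in electronic energy above the separated molecules at B3LYP-D3(BJ)/def2-SVP in the gas phase. Beyond the saddle point, the step ends with a reaction energy of -72.5 kcal/mol at ωB97M-V/def2-TZVP//B3LYP-D3(BJ)/def2-SVP in the gas phase, in electronic energy with zero-point energy, between the separate, relaxed molecules of the two sides.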